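`C/[N+:4]([CH2-:9])=[CH:5]/[C:3](C)=O.C[Se][CH:1]=[CH2:6]>>C[Se][C@@H:1]1[C@@H:5]([C:3](C)=O)[N:4](C)[CH2:9][CH2:6]1`

`C=C/[CH:5]=[N+:4](/C)[CH2-:9].C[Se][CH:1]=[CH2:6]>>C=C[C@H:5]1[N:4](C)[CH2:9][CH2:6][C@@H:1]1[Se]C`

One class holds both reactions shown: taken from left to right as drawn, either one is a 1,3-dipolar cycloaddition of an azomethine ylide to an alkene.

One change between the two: the group on C5 is an acetyl group in the acetyl member and a vinyl group in the vinyl member. Left-hand side, both members: an azomethine ylide and an alkene that carries a methylseleno group on C1. The ylide's reacting atoms run C5, N4, C9, with a carbon-nitrogen double bond at C5, a formal plus charge on N4 and a formal minus charge on C9. Right-hand side, both members: one uncharged molecule with a saturated ring of five atoms, namely C1, C5, N4, C9 and C6. New on the right are C5-C1 and C9-C6. The alkene's C1-C6 drops to a single bond. The ylide's carbon-nitrogen double bond is drawn single in the ring, and both formal charges are gone. No connection between two atoms is lost outright. The changed group sits directly on C5, an atom whose bonds change, on both sides of each reaction. On the left, C5 is the double-bonded end of the ylide; on the right, it is a ring carbon bonded to N4 and C1. The acetyl group is attached through its carbonyl carbon C3, the vinyl group through its inner carbon.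

Neither the kind of energy nor the medium changes: each number is an electronic reaction energy in the gas phase; the structures of reactants and products were optimised once, at B3LYP-D3(BJ)/def2-SVP, and both levels use them; which member has the lower, that is the more negative, reaction energy is said only for differences above 1.0 kcal/mol; for both members the reaction energy is taken between the separate, relaxed molecules of the two sides, right-hand side less left-hand side. At B3LYP-D3(BJ)/def2-SVP the acetyl member shows a reaction energy of -49.3 kcal/mol, the vinyl member one of -60.1 kcal/mol, so that the vinyl member lies 10.8 kcal/mol lower. The reaction energies at B3LYP-D3(BJ)/def2-TZVP are -42.9 kcal/mol (the acetyl member) and -53.7 kcal/mol (the vinyl member), so that the vinyl member lies 10.8 kcal/mol lower. The difference, the vinyl member's reaction energy less the acetyl member's, is what a formal exchange would cost or give: the vinyl member's reaction forwards together with the acetyl member's backwards. The shifts from B3LYP-D3(BJ)/def2-SVP to B3LYP-D3(BJ)/def2-TZVP are +6.4 kcal/mol (the acetyl member) and +6.4 kcal/mol (the vinyl member): the difference stays at -10.8 kcal/mol, the same to the tenth. For 603 counted pairs from 487 reactions of the class, signs aside, the median is 6.9 kcal/mol for a reaction energy's shift and 0.5 kcal/mol for a difference's change, and 1.1 kcal/mol bounds the change in eight pairs out of ten; a lower member can be named at B3LYP-D3(BJ)/def2-SVP in 488 pairs: at B3LYP-D3(BJ)/def2-TZVP the same member is lower in 441, the other in none, and the call is too close in 47; the pairs counted for the class include this pair. For one more pair from the class, take the difference as it stands at B3LYP-D3(BJ)/def2-SVP and use that value at B3LYP-D3(BJ)/def2-TZVP: eight pairs out of ten stay within 1.1 kcal/mol; of the 488 ranked pairs the ranking survives in 441; one reaction energy alone shifts by 6.9 kcal/mol in the median, at least double the 0.5 kcal/mol of a difference; agreement between the two settings is counted; the accuracy of either level is a separate matter. In this pair the difference is the same to the tenth at both settings, within the rule's 1.1 kcal/mol; the ranking is the same both times: the vinyl member lies lower at B3LYP-D3(BJ)/def2-SVP and at B3LYP-D3(BJ)/def2-TZVP.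

How often such an estimate holds was counted on some computed cases of the class; for further cases it may hold less often.

B3LYP-D3(BJ)/def2-TZVP puts the reaction energies too high: on the same geometries ωB97M-V/def2-TZVP gives -55.3 kcal/mol for the acetyl member and -68.5 kcal/mol for the vinyl member.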